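Acetyl and methyl groups sit on the three nitrogen atoms, and methyl and trifluoromethyl groups on the two alkyne carbons, in the reaction `CC(=O)[N-:8]/[N+:9](C)=[N:4]/C.C[C:3]#[C:2]C(F)(F)F>>CC(=O)[N:8]1[N:9](C)[N:4](C)[C:3](C)=[C:2]1C(F)(F)F`. The step drawn here, read from left to right, is a 1,3-dipolar cycloaddition of an azimine to an alkyne. The azimine `C/[N:4]=[N+:9](\C)[N-:8]C(C)=O` is an open chain of three nitrogen atoms. Its terminal atom N8 bears the acetyl group, whose carbonyl carbon is bonded directly to it, and carries the formal negative charge. The central atom N9 bears a methyl group and carries the formal positive charge. The other terminal atom, N4, bears a methyl group, and N4-N9 is a double bond as drawn. The alkyne `C[C:3]#[C:2]C(F)(F)F` has its triple bond between C3 and C2. C3 bears the methyl group and C2 bears the trifluoromethyl group. Both ends of the azimine chain bind to the alkyne. N4-C3 forms, which joins the methyl-bearing nitrogen to the methyl-bearing carbon. N8-C2 forms, which joins the acetyl-bearing nitrogen to the carbon with the trifluoromethyl group. N4-N9 drops to a single bond. C3-C2, a triple bond in the alkyne, is a double bond in the product. The acetyl, methyl and trifluoromethyl groups take no part in these bond changes as drawn. The product `CC(=O)[N:8]1[C:2](C(F)(F)F)=[C:3](C)[N:4](C)[N:9]1C` contains a new five-membered ring of N8, N9, N4, C3 and C2, drawn without formal charges, and each of these five atoms keeps the group it carried in its starting molecule. Counted from the separated molecules; in this class two molecules meet at the saddle point; all at B3LYP-D3(BJ)/def2-SVP in the gas phase, the geometries and harmonic frequencies too. Zero-point energy is what a molecule's vibrations keep at absolute zero; a barrier takes in its change from starting point to saddle point. A correction of +1.6 kcal/mol leads from 7.0 kcal/mol in electronic energy to 8.6 kcal/mol with zero-point energy. In the 338 reactions counted for this class the median correction is +1.0 kcal/mol, four in five from +0.7 kcal/mol to +1.3 kcal/mol. Adding 1.0 kcal/mol to the electronic barrier of each of these reactions gave the one with zero-point energy to within 0.3 kcal/mol in at least four cases in five: the margin to keep. Here: 8.0 kcal/mol by the sum, 8.6 kcal/mol by the calculation: 0.6 kcal/mol apart, outside the margin. B3LYP-D3(BJ)/def2-SVP puts this step's electronic barrier too low: on the same geometries ωB97M-V/def2-TZVP gives 14.5 kcal/mol.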